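`C=C[N:7]=[N+:5]=[N-:6].N#C[C:9](C#N)=[CH2:8]`

Two bonds have to be made in this step: N7-C9 and N6-C8. On the azide side, N7 is the nitrogen that carries the vinyl group, N5 is the central nitrogen with a formal positive charge, and N6 is the terminal nitrogen with a formal negative charge. On the alkene side, C8 is the bare methylene end with its two hydrogens, and C9 is the carbon that holds both cyano groups. Here is what goes in and what comes out: `C=C[N:7]=[N+:5]=[N-:6].N#C[C:9](C#N)=[CH2:8]>>C=C[N:7]1[N:5]=[N:6][CH2:8][C:9]1(C#N)C#N`. The step drawn here, read from left to right, is a 1,3-dipolar cycloaddition of an azide to an alkene.

Reading the right-hand side of the drawing, N7 is now bonded to N5, C9 and the vinyl carbon, and N6 is bonded to N5 and C8. The new ring has five atoms: N7, N5, N6, C8 and C9. N7-N5 drops to a single bond. C9-C8 drops to a single bond. The vinyl group and the two cyano groups are drawn intact and stay outside the ring. Two things matter to anyone planning this reaction: the order in which the new bonds form, and the height of the climb.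

By bond order is meant the Wiberg bond order in the IAO basis, by charge the IAO charge. The setting, unless another is named: electronic energy, B3LYP-D3(BJ)/def2-SVP, the gas phase, with a barrier measured from the complex of the two partners.

The atoms to watch are N7 and C9, then N6 and C8. 3% into the stretch of the path in which the bonds change, the electronic energy at B3LYP-D3(BJ)/def2-SVP in the gas phase stands at 6.0 kcal/mol above the complex of the two partners; N7-C9 is 2.65 Å long (bond order 0.04), N6-C8 is 2.48 Å long (0.08).

Do the two new bonds change together or one after the other? Along the path N6-C8 changes before N7-C9. How far along does each one reach its midpoint? N6-C8 is half changed at 43% of the stretch of the path in which the bonds change, and N7-C9 is half changed at 68% of that stretch. The path has a single stage.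

Where does the transition state lie? The transition state lies at 44% of the stretch of the path in which the bonds change. How high is the climb to that point? The calculation gives a barrier of 18.3 kcal/mol above the complex of the two partners, in electronic energy at B3LYP-D3(BJ)/def2-SVP in the gas phase. Beside it stands a barrier of 23.5 kcal/mol above the complex of the two partners, in electronic energy at ωB97M-V/def2-TZVP//B3LYP-D3(BJ)/def2-SVP in the gas phase.

Which of the two new bonds has come further at the transition state? At the transition state, N6-C8 is further along than N7-C9. Is that transition state early or late? Early or late is judged here by the bond orders: on average the two forming bonds have come 38% of their way at the transition state (early under 40%, late over 60%), which makes it early; the place on the way, in per cent of the stretch, is a second measure.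

Back to the same two pairs of atoms, N7 with C9 and N6 with C8. 44% into the stretch of the path in which the bonds change, the electronic energy at B3LYP-D3(BJ)/def2-SVP in the gas phase stands at 18.3 kcal/mol above the complex of the two partners; N7-C9 is 2.31 Å long (bond order 0.23), N6-C8 is 1.88 Å long (0.52).

From the point at 44% of that stretch the energy has 28.9 kcal/mol yet to fall to the minimum at the product end of the path. The calculation puts the whole step at a -10.6 kcal/mol reaction energy between the minima at the two ends of the path, in electronic energy at B3LYP-D3(BJ)/def2-SVP in the gas phase.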